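`CCC/[CH:4]=[S+:7]/[O-:2].CC(C)(C)[C:5]#[CH:8]`

Five atoms make up the ring in which the bonds change: C4, S7 and O2 from one molecule, C5 and C8 from the other. The three-atom unit belongs to `CCC/[CH:4]=[S+:7]/[O-:2]`, in which carbon C4 is attached to sulfur S7 and S7 is attached to oxygen O2. As drawn, S7 bears a formal positive charge and O2 a formal negative charge. C4 carries one hydrogen and a straight propyl chain, and in the drawn geometry that chain stands trans to O2. The two-atom unit belongs to `CC(C)(C)[C:5]#[CH:8]`, a hydrocarbon with a carbon-carbon triple bond at the end of its chain. C8 is the terminal carbon of that triple bond and carries one hydrogen. C5 is the internal carbon and carries a tert-butyl group, whose central carbon is quaternary and stands directly next to the reacting atom. Two bonds form and join the ends of the two units: C4-C8 links carbon to carbon, and O2-C5 links the oxygen to the substituted carbon. In the same step, C4-S7 drops to a single bond and C8-C5 drops to a double bond. Read round the ring, the product `CCC[C@H:4]1[S:7][O:2][C:5](C(C)(C)C)=[CH:8]1` runs C4, S7, O2, C5, C8 and back to C4. This five-membered ring is neutral as drawn, with the formal charges of S7 and O2 gone. S7 has two ring neighbours, C4 and O2, and bears no substituent. The propyl chain ends on C4, which also keeps its hydrogen; with four different attachments, C4 is a stereocentre, drawn with one configuration. The tert-butyl group ends on C5, the ring carbon next to O2. The hydrogen of C8 stays on that ring carbon, which lies between C4 and C5. As drawn, this reaction is a 1,3-dipolar cycloaddition of a sulfine (a thiocarbonyl oxide) to an alkyne; a card of that class is counted over 44 such reactions that we have computed ourselves, each with a path that joins its two ends; all of them are computed here along the path that bonds the substituted carbon of the alkyne to the oxygen end of the dipole, and vary in the group trans to the oxygen on the thiocarbonyl S-oxide's hydrogen-bearing carbon and in the group on the triple bond. At ωB97M-V/def2-TZVP//B3LYP-D3(BJ)/def2-SVP in the gas phase, all energies are electronic; a barrier counts from the separated molecules. The card's barriers have a median of 17.9 kcal/mol; eight of ten lie between 15.9 kcal/mol and 20.4 kcal/mol. As an estimate for a member left out, the median of the others has a mean absolute error of 1.3 kcal/mol; for 75% of the members it lies within two kcal/mol. This reaction's own estimate, made without it, is 17.9 kcal/mol. Calculated, the barrier is 19.7 kcal/mol. Among the card's barriers this one lies inside the span that holds eight of ten. The estimate missed by 1.8 kcal/mol, too low; that is about as large as the card's mean error of 1.3 kcal/mol. At the saddle point, C4-C8 measures 2.06 Å to 2.24 Å in eight of ten of the card's reactions, 2.09 Å by the card's estimate and 2.12 Å in the calculation; O2-C5 measures 2.13 Å to 2.42 Å in eight of ten of the card's reactions, 2.35 Å by the card's estimate and 2.39 Å in the calculation. The saddle point is early, judged by how far the bond changes have come.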